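`COC[C:3]1=[CH:1][C@H:2](c2ccccc2)[S:6](=O)(=O)[CH2:7]1>>COC[C:3](/[CH:1]=[CH:2]/c1ccccc1)=[CH2:7].O=[S:6]=O`

`O=C[C:3]1=[CH:1][C@@H:2](c2ccccc2)[S:6](=O)(=O)[CH2:7]1>>O=C[C:3](/[CH:1]=[CH:2]/c1ccccc1)=[CH2:7].O=[S:6]=O`

One class holds both reactions shown: taken from left to right as drawn, either one is a cheletropic loss of sulfur dioxide from a 3-sulfolene to a diene.

Apart from the configuration drawn at C2, which does not affect the energies, the single change between the two structures is the group on C3: the methoxymethyl member carries a methoxymethyl group there, the formyl member a formyl group. On the left-hand side of each reaction stands one molecule, a five-membered ring of one sulfur atom and four carbon atoms, with a phenyl group on one ring carbon and two oxygen atoms on the sulfur. Around the ring the atoms run C1, C2, S6, C7, C3, and C1-C3 is the ring's double bond. The right-hand side holds two molecules: sulfur dioxide, made of S6 and its two oxygen atoms, and an open-chain diene, in which the atoms run C2, C1, C3, C7, with the phenyl group on C2. The same bonds change in both members. C2-S6 and C7-S6 break, and the ring is gone. C2-C1 rises to a double bond, C3-C7 rises to a double bond, and C1-C3 drops to a single bond. The changed group is bonded to C3 on both sides, which places it on an atom whose bonds change: C3 is one end of C1-C3 and of C3-C7. C3 is bonded to neither C2 nor S6.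

Both reaction energies are defined alike: the difference between the separate, relaxed molecules of the two sides, with the left-hand side subtracted; two reaction energies within 1.0 kcal/mol of each other are too close to call; otherwise the more negative one is named as the lower; neither the kind of energy nor the medium changes: each number is an electronic reaction energy in the gas phase; reactants and products keep the structures optimised at B3LYP-D3(BJ)/def2-SVP, at whichever level their energy is computed.

The methoxymethyl member has a reaction energy of -2.6 kcal/mol at B3LYP/def2-SVP, the formyl member one of -3.5 kcal/mol; with a difference of 0.9 kcal/mol no lower member is named.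

At B3LYP-D3(BJ)/def2-SVP, 7.2 kcal/mol is computed as the reaction energy of the methoxymethyl member, 5.5 kcal/mol as that of the formyl member: a difference of 1.7 kcal/mol, and the formyl member lies lower.

The formyl member's reaction energy less the methoxymethyl member's equals the energy of an exchange on paper, in which the formyl member's reaction runs forwards and the methoxymethyl member's backwards.

The shifts from B3LYP/def2-SVP to B3LYP-D3(BJ)/def2-SVP are +9.8 kcal/mol (the methoxymethyl member) and +9.0 kcal/mol (the formyl member); with its sign, the difference is -0.9 kcal/mol before and -1.7 kcal/mol after the change, 0.8 kcal/mol apart.

The count for this class covers 438 pairs built from 294 reactions: a pair's difference changes by a median of 0.4 kcal/mol, against 7.8 kcal/mol for a reaction energy alone, both as sizes; in eight pairs out of ten the change is 1.1 kcal/mol or less; ranking is possible at B3LYP/def2-SVP for 334 pairs: at B3LYP-D3(BJ)/def2-SVP the ranking comes out the same in 312, opposite in none, too close to call in 22; this pair is one of the pairs counted for the class.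

On a further pair from this class, the difference at B3LYP/def2-SVP is kept as the estimate at B3LYP-D3(BJ)/def2-SVP, with 1.1 kcal/mol either way covering eight cases out of ten; in 312 of the 334 ranked pairs the lower member stays the same; one reaction energy alone shifts by 7.8 kcal/mol in the median, at least double the 0.4 kcal/mol of a difference; what is measured is the change of level, not the error of either level.

For this pair the rule is off by 0.8 kcal/mol, a miss within the 1.1 kcal/mol that covers eight pairs in ten; the call is too close at B3LYP/def2-SVP; at B3LYP-D3(BJ)/def2-SVP the lower reaction energy belongs to the formyl member.

How often such an estimate holds was counted on some computed cases of the class; for further cases it may hold less often.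

B3LYP-D3(BJ)/def2-SVP puts the reaction energies too low: on the same geometries ωB97M-V/def2-TZVP gives +16.2 kcal/mol for the methoxymethyl member and +15.5 kcal/mol for the formyl member. By those values the two reaction energies are too close to rank.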